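Let us begin with what the forecaster had in front of it: the structures, the bonds that change, the level, the medium and the question asked. It had no number from the calculation. So we draw on the board what it saw: `Cl[C:4]#[N+:3][N-:2]c1ccccc1.CO[C:1](C)=[CH2:9]>>CO[C@@:1]1(C)[N:2](c2ccccc2)[N:3]=[C:4](Cl)[CH2:9]1`.

The step drawn here, read from left to right, is a 1,3-dipolar cycloaddition of a nitrile imine to an alkene.

Partner A is `Cl[C:4]#[N+:3][N-:2]c1ccccc1`, which bears N2, N3 and C4, and partner B is `[CH2:9]=[C:1](C)OC`, which bears C1 and C9.

Let us read the drawing together. C4 carries the chlorine, N2 carries the phenyl group, and N3 sits between them. C1 carries the methoxy group and a methyl group, and C9 is the methylene end of the double bond. C4-C9 forms and N2-C1 forms. The product is a five-membered ring.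

From these structures the forecaster reasoned that the methoxy group on C1 should push electron density onto C9. The forecaster judged C9 to be the nucleophilic end of the alkene. It reasoned that C4 should be the electrophilic end of the dipole, and that N2 should be the nucleophilic end. The forecaster expected donation from C9 into C4 to shape the approach. That donation should leave N2-C1 the longer of the two forming bonds at the transition state. The forecaster argued that the complementary pairing should ease the electronic part of the climb. It reasoned that bringing two molecules together should still cost an entropic penalty in free energy. The forecaster concluded that the transition state should be early because the forming bonds would still be long.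

Now we open the calculation. The computed ring gives us a yardstick, with C4-C9 measuring 1.50 Å at the product end of the path and N2-C1 measuring 1.48 Å. Turning to the saddle point, the optimised structure has C4-C9 measuring 2.41 Å at the transition state. The forecast of 2.15 Å for C4-C9 was 0.26 Å too short.

At the nitrogen end, the same structure shows N2-C1 measuring 2.69 Å. The forecast of 2.55 Å for N2-C1 was 0.14 Å too short, which counts as a hit.

How high is the climb to reach this geometry? Here the level is ωB97X-D/def2-TZVP//B3LYP-D3(BJ)/def2-SVP in the gas phase, energies are told in free energy (low modes after Grimme, 1 atm) and a barrier is measured from the separated molecules, save where something else is named. The calculation gives an 18.1 kcal/mol barrier at ωB97X-D/def2-TZVP//B3LYP-D3(BJ)/def2-SVP in the gas phase, in free energy (low modes after Grimme, 1 atm), above the separated molecules. The blind forecast of 21.0 kcal/mol for the barrier in free energy (low modes after Grimme, 1 atm) above the separated molecules at ωB97X-D/def2-TZVP//B3LYP-D3(BJ)/def2-SVP in the gas phase was 2.9 kcal/mol too high.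

For the step as drawn, we write next to it a reaction energy of -53.2 kcal/mol at ωB97X-D/def2-TZVP//B3LYP-D3(BJ)/def2-SVP in the gas phase, in free energy (low modes after Grimme, 1 atm), between the separate, relaxed molecules of the two sides.

What does reshaping each partner cost at the saddle point? The electronic distortion energy of partner A at B3LYP-D3(BJ)/def2-SVP in the gas phase, 8.1 kcal/mol, is larger than that of partner B, 2.2 kcal/mol. On the other side of the ledger we write an electronic interaction energy of -12.0 kcal/mol between the two distorted partners at the transition state at B3LYP-D3(BJ)/def2-SVP in the gas phase.

Which pair of frontier orbitals faces each other across the narrower gap? The gap from the HOMO of partner A to the LUMO of partner B at B3LYP-D3(BJ)/def2-SVP, 7.1 eV, is larger than the gap from the HOMO of partner B to the LUMO of partner A at B3LYP-D3(BJ)/def2-SVP, 3.7 eV.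

Now we look at the electrons themselves. Charges are IAO charges and bond orders are Wiberg bond orders in the IAO basis, at B3LYP-D3(BJ)/def2-SVP. Across the two partners, partner B has given up 0.10 e of charge at the transition state, and partner A has taken up 0.10 e of charge at the transition state.

The forming bonds come next, and the saddle point carries a C4-C9 bond order of 0.20 at the transition state and an N2-C1 bond order of 0.09. Inside the partners we find a C4-N3 bond order of 1.98, a C9-C1 bond order of 1.62 and an N3-N2 bond order of 1.41.

How far have the forming bonds come? C4-C9 has covered 19% of the way to its product bond order, and N2-C1 has covered 9% of the way to its product bond order. The two forming bonds have made 14% of their change in bond order on average. The calculation also assigns a synchronicity of 0.66 at the transition state. Along the path the bonds change in one stage.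

So where on the path does the saddle point stand? The blind forecast that the transition state would be early holds: this is an early transition state.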